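`C[S@@:6](=[O:3])[CH2:4][CH2:1]c1ccccc1F`

The sulfur S6 of the reactant carries a methyl group, the oxygen O3 and the methylene carbon C4. The carbon next to C4 is C1, which bears an ortho-fluorophenyl ring and, among its hydrogens, H1. Written out with these labels, the reaction is `C[S@@:6](=[O:3])[CH2:4][CH2:1]c1ccccc1F>>C[S:6][OH:3].Fc1ccccc1[CH:1]=[CH2:4]`. As drawn, from left to right, this step is a sulfoxide syn elimination. Three drawn bonds change outright: H1-O3 forms, H1-C1 breaks and C4-S6 breaks. C1-C4 rises to a double bond in the alkene, and S6-O3 drops to a single bond. One molecule becomes two: a sulfur fragment that holds the methyl group and a hydroxyl group, and an alkene that keeps the fluorinated ring on C1.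

How high does the saddle point between these structures lie? Does that height stay put when the method for the energy changes? And where does the path end, measured against its start? The barrier of one saddle point can be quoted as several different numbers, all correct, and any one of them needs its convention stated beside it. Here, energies are given in electronic energy at ωB97M-V/def2-TZVP//B3LYP-D3(BJ)/def2-SVP in the gas phase, unless something else is named, and a barrier is counted from the reactant at its lowest located minimum. For this sulfoxide, the calculation arrives at a barrier in electronic energy above the reactant at its lowest located minimum at ωB97M-V/def2-TZVP//B3LYP-D3(BJ)/def2-SVP in the gas phase that comes to 35.1 kcal/mol.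

That figure belongs to one way of computing the energy of fixed structures. What do other methods return for those structures? On the geometries optimised at B3LYP-D3(BJ)/def2-SVP, the saddle point's and those of the minima on both sides, the barrier in electronic energy above the reactant at its lowest located minimum in the gas phase comes to 24.5 kcal/mol at B3LYP-D3(BJ)/def2-SVP, 33.3 kcal/mol at M06-2X/def2-TZVP, 31.4 kcal/mol at PBE0-D3(BJ)/def2-TZVP, 35.4 kcal/mol at ωB97X-D/def2-TZVP and 35.1 kcal/mol at ωB97M-V/def2-TZVP. Each entry can then be set against the level that supplied the geometries. Taking them one at a time, going from B3LYP-D3(BJ)/def2-SVP to M06-2X/def2-TZVP//B3LYP-D3(BJ)/def2-SVP, in electronic energy in the gas phase, raises the barrier, counted from the reactant at its lowest located minimum, by 8.8 kcal/mol. Next, going from B3LYP-D3(BJ)/def2-SVP to PBE0-D3(BJ)/def2-TZVP//B3LYP-D3(BJ)/def2-SVP, in electronic energy in the gas phase, raises the barrier, counted from the reactant at its lowest located minimum, by 6.9 kcal/mol. Finally, going from B3LYP-D3(BJ)/def2-SVP to ωB97X-D/def2-TZVP//B3LYP-D3(BJ)/def2-SVP, in electronic energy in the gas phase, raises the barrier, counted from the reactant at its lowest located minimum, by 10.9 kcal/mol.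

That leaves the far end of the path, where the sulfur fragment and the alkene have parted. The calculation finds a reaction energy in electronic energy between the minima at the two ends of the path at B3LYP-D3(BJ)/def2-SVP in the gas phase that comes to 1.1 kcal/mol. It also returns a reaction energy in electronic energy between the minima at the two ends of the path at ωB97M-V/def2-TZVP//B3LYP-D3(BJ)/def2-SVP in the gas phase that comes to 10.9 kcal/mol.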